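`[CH:7]#[N+:6][O-:1].O=C1C=CC(=O)[CH:9]=[C:3]1Br`

The ring in which the bonds change has five atoms: C7, N6 and O1 from one partner, C9 and C3 from the other. The step as drawn is `[CH:7]#[N+:6][O-:1].O=C1C=CC(=O)[CH:9]=[C:3]1Br>>O=C1C=CC(=O)[C@@H:9]2[O:1][N:6]=[CH:7][C@:3]12Br`. The step drawn here, read from left to right, is a 1,3-dipolar cycloaddition of a nitrile oxide to an alkene.

One partner, `[CH:7]#[N+:6][O-:1]`, carries a formal positive charge on N6 and a formal negative charge on O1; N6 is also joined to C7 by a triple bond, and C7 bears one hydrogen. The other partner, `O=C1C=CC(=O)[CH:9]=[C:3]1Br`, is a six-membered ring with two carbonyl groups. Within that ring, C3 carries the bromine, C9 carries one hydrogen, and a double bond joins the two. Two bonds form, C7-C3 and O1-C9, and they close the new ring. C3-C9 drops to a single bond. C7-N6 is drawn as a triple bond on the left of the arrow and as a double bond on the right. The drawn product, `O=C1C=CC(=O)[C@@H:9]2[O:1][N:6]=[CH:7][C@:3]12Br`, has a five-membered ring fused to the six-membered ring, and C3 keeps its bromine. Both carbonyl groups stand unchanged in the drawing. What stands open is where the transition state lies on the path and how high it stands.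

The path can now be followed from the reactant end. The path runs in one stage. Charges are IAO charges and bond orders are Wiberg bond orders in the IAO basis. Where does the transition state lie? The transition state lies at 34% of the stretch of the path in which the bonds change. How far have the two forming bonds come at that point? The two forming bonds have made 30% of their change in bond order at the transition state, on average: by that measure (under 40% early, over 60% late) it is early; where it lies on the way, in per cent of the stretch, is another measure.

Energies come next, and here the level is B3LYP-D3(BJ)/def2-SVP in the gas phase, energies are told in electronic energy and a barrier is measured from the complex of the two partners, save where something else is named. How high does the transition state stand? The calculation gives a barrier of 16.7 kcal/mol in electronic energy above the complex of the two partners at B3LYP-D3(BJ)/def2-SVP in the gas phase. Beside it stands a barrier of 19.2 kcal/mol in electronic energy above the complex of the two partners at ωB97M-V/def2-TZVP//B3LYP-D3(BJ)/def2-SVP in the gas phase.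

The pairs to look at now are C7 with C3 and O1 with C9. How long are those two contacts, and what bond order do they carry, at the middle of the stretch? The point at 50% of the stretch of the path in which the bonds change has an electronic energy at B3LYP-D3(BJ)/def2-SVP in the gas phase of 11.9 kcal/mol above the complex of the two partners, with 1.88 Å for C7-C3 (bond order 0.62), 2.15 Å for O1-C9 (0.41). Staying with C7-C3 and O1-C9, the point at 100% of that stretch has an energy of -21.3 kcal/mol, with 1.51 Å for C7-C3 (bond order 0.98), 1.54 Å for O1-C9 (0.86). At 100% of that stretch the path is not yet at its end: the energy there lies 2.7 kcal/mol above the minimum at the product end of the path. In the calculation, the step has a reaction energy that comes to -24.0 kcal/mol in electronic energy between the minima at the two ends of the path at B3LYP-D3(BJ)/def2-SVP in the gas phase. On the same geometries the more reliable ωB97M-V/def2-TZVP gives this step a reaction energy of -32.3 kcal/mol.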